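`[CH:5]#[N+:3][NH-:6].COB(OC)[C:4]#[CH:7]`

As drawn, a dimethoxyboryl group sits on C4 of the alkyne, C7 at the other end of that triple bond carries a hydrogen, and the nitrile imine carries one hydrogen on C5 and one on N6, with none on N3: `[CH:5]#[N+:3][NH-:6].COB(OC)[C:4]#[CH:7]>>COB(OC)[c:4]1[nH:6][n:3][cH:5][cH:7]1`.

As drawn, from left to right, this step is a 1,3-dipolar cycloaddition of a nitrile imine to an alkyne.

In the nitrile imine, C5 is joined to N3 by a triple bond and N3 to N6 by a single bond, with a formal positive charge on N3 and a formal negative charge on N6. In the alkyne, C4 is bonded directly to boron, and the boron bears two methoxy groups. Two new bonds join the partners: C5-C7 forms between the carbon end of the nitrile imine and the alkyne carbon that carries hydrogen, and N6-C4 forms between the nitrogen end and the alkyne carbon that carries boron. At the saddle point the reacting atoms form a ring of five atoms. The product is a neutral ring in which C5-N3 and C7-C4, triple in the reactants, are ring bonds, C4 bears the boron group, and N6 beside it bears hydrogen.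

Gas phase, electronic energies, barriers from the complex of the two partners; the geometries come from B3LYP-D3(BJ)/def2-SVP. At M06-2X/def2-TZVP this step's barrier is 10.3 kcal/mol, at ωB97M-V/def2-TZVP 9.7 kcal/mol: a move by -0.6 kcal/mol. Eight of ten of the 121 steps of its class computed alike show a move between -1.9 kcal/mol and -0.9 kcal/mol, with a median of -1.3 kcal/mol: this step lies over the upper end of that span. The ωB97M-V/def2-TZVP barrier of a next step computed alike is estimated from its M06-2X/def2-TZVP barrier by adding the class's median, and 0.6 kcal/mol is the allowance: in eight of ten cases or more a counted step stayed within the allowance. With nothing added this step's barriers at M06-2X/def2-TZVP and at ωB97M-V/def2-TZVP lie 0.6 kcal/mol apart; after the median is added the sum, 9.0 kcal/mol, stands 0.7 kcal/mol away, outside the allowance; on this step the median added makes the miss larger, not smaller. This step is itself among the 121 steps counted.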